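`C=CC[N+:1](=[CH2:6])[O-:2].C1CC1[CH:3]=[CH2:7]>>C=CC[N:1]1[CH2:6][CH2:7][C@@H:3](C2CC2)[O:2]1`

`C=CC[N+:1](=[CH2:6])[O-:2].FC(F)(F)[CH:3]=[CH2:7]>>C=CC[N:1]1[CH2:6][CH2:7][C@@H:3](C(F)(F)F)[O:2]1`

One class holds both reactions shown: taken from left to right as drawn, either one is a 1,3-dipolar cycloaddition of a nitrone to an alkene.

One group is all that changes from one drawing to the other: the cyclopropyl member has a cyclopropyl group on C3, and the trifluoromethyl member has a trifluoromethyl group on that same carbon. On the left of each reaction stand two molecules. One is the same nitrone in both: N1 carries an allyl group, a double bond to the methylene carbon C6, and the oxygen O2, with a plus charge drawn on N1 and a minus charge on O2. The other is a terminal alkene, with C3 double-bonded to the methylene carbon C7. On the right of each reaction stands one molecule, with a saturated five-membered ring running N1, C6, C7, C3, O2 and back to N1. Two new bonds close that ring, C6-C7 and O2-C3. C6-N1 drops to a single bond, C7-C3 drops to a single bond, and the drawn charges are gone. The changed group sits directly on C3, an atom whose bonds change: on the left it is on an alkene carbon, on the right on the ring carbon bonded to O2 and C7.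

Which member has the lower, that is the more negative, reaction energy is said only for differences above 1.0 kcal/mol; what is compared throughout is the electronic reaction energy in the gas phase; reactants and products keep the structures optimised at B3LYP-D3(BJ)/def2-SVP, at whichever level their energy is computed; either member's reaction energy is a difference between the separate, relaxed molecules of the two sides: right-hand side less left-hand side.

At B3LYP/def2-SVP the cyclopropyl member shows a reaction energy of -25.5 kcal/mol, the trifluoromethyl member one of -28.7 kcal/mol; the two differ by 3.2 kcal/mol, with the trifluoromethyl member the lower.

The cyclopropyl member's reaction energy at B3LYP-D3(BJ)/def2-SVP amounts to -31.9 kcal/mol, the trifluoromethyl member's to -35.0 kcal/mol: a difference of 3.1 kcal/mol, and the trifluoromethyl member lies lower.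

The difference, the trifluoromethyl member's reaction energy less the cyclopropyl member's, is itself a reaction energy: that of a formal exchange, the trifluoromethyl member's reaction run forwards and the cyclopropyl member's run backwards.

The shifts from B3LYP/def2-SVP to B3LYP-D3(BJ)/def2-SVP are -6.4 kcal/mol (the cyclopropyl member) and -6.3 kcal/mol (the trifluoromethyl member); the difference was -3.2 kcal/mol and becomes -3.1 kcal/mol: a change of 0.1 kcal/mol.

The count for this class covers 542 pairs built from 654 reactions: one reaction energy shifts by 7.2 kcal/mol and a pair's difference by 0.6 kcal/mol (median sizes); in eight pairs out of ten the difference changes by 1.2 kcal/mol at most; ranking is possible at B3LYP/def2-SVP for 382 pairs: at B3LYP-D3(BJ)/def2-SVP the ranking comes out the same in 344, opposite in 2, too close to call in 36; this pair is one of the pairs counted for the class.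

On a further pair from this class, no correction is applied: the difference at B3LYP/def2-SVP is taken over at B3LYP-D3(BJ)/def2-SVP, and eight times out of ten that misses by 1.2 kcal/mol or less; the ranking is kept in 344 of 382 ranked pairs; for a single reaction energy the median shift is 7.2 kcal/mol: at least twice a difference's 0.6 kcal/mol; the accuracy of either level is not what these counts test.

This pair's own difference changes by 0.1 kcal/mol between the two settings, within the rule's 1.2 kcal/mol; the ranking is the same both times: the trifluoromethyl member lies lower at B3LYP/def2-SVP and at B3LYP-D3(BJ)/def2-SVP.

How often such an estimate holds was counted on some computed cases of the class; for further cases it may hold less often.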